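I start from the drawing: `C[C:6](C)=[S+:1][O-:7].Fc1cc(F)cc([C:9]#[CH:8])c1>>C[C:6]1(C)[S:1][O:7][C:9](c2cc(F)cc(F)c2)=[CH:8]1`. C6-C8 has to form, and O7-C9 has to form. C6-S1 drops to a single bond. C8-C9 is drawn as a triple bond on the left and as a double bond on the right. The new ring holds C6, C8, C9, O7 and S1, five atoms. The step drawn here, read from left to right, is a 1,3-dipolar cycloaddition of a sulfine (a thiocarbonyl oxide) to an alkyne.

I have two molecules here, the sulfine `CC(C)=[S+][O-]` and the alkyne `C#Cc1cc(F)cc(F)c1`. One saddle point lies between them and the ring, and I want its height. In what kind of energy? Above what? I take those questions one at a time.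

I fix my convention: energies are given in electronic energy at ωB97M-V/def2-TZVP//B3LYP-D3(BJ)/def2-SVP in the gas phase, unless something else is named, and a barrier is counted from the separated molecules. My starting figure is a barrier in electronic energy above the separated molecules at ωB97M-V/def2-TZVP//B3LYP-D3(BJ)/def2-SVP in the gas phase that comes to 23.2 kcal/mol.

That figure treats the nuclei as resting. Zero-point energy is the vibrational energy that a molecule keeps even in its ground state. Including it, I have a barrier in electronic energy with zero-point energy above the separated molecules at ωB97M-V/def2-TZVP//B3LYP-D3(BJ)/def2-SVP in the gas phase that comes to 23.9 kcal/mol. Next on my list comes a barrier in enthalpy above the separated molecules at ωB97M-V/def2-TZVP//B3LYP-D3(BJ)/def2-SVP in the gas phase that comes to 23.5 kcal/mol.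

Free energy is my next stop. The harmonic treatment gives a barrier in free energy (harmonic, 1 atm) above the separated molecules at ωB97M-V/def2-TZVP//B3LYP-D3(BJ)/def2-SVP in the gas phase that comes to 35.8 kcal/mol. I keep the same zero and switch the treatment of the low modes. The Grimme treatment yields a barrier in free energy (low modes after Grimme, 1 atm) above the separated molecules at ωB97M-V/def2-TZVP//B3LYP-D3(BJ)/def2-SVP in the gas phase that comes to 37.2 kcal/mol.

The standard state is the last thing I change in this series. For the harmonic modes I write down a barrier in free energy (harmonic, 1 M) above the separated molecules at ωB97M-V/def2-TZVP//B3LYP-D3(BJ)/def2-SVP in the gas phase that comes to 33.9 kcal/mol. For the Grimme modes I write down a barrier in free energy (low modes after Grimme, 1 M) above the separated molecules at ωB97M-V/def2-TZVP//B3LYP-D3(BJ)/def2-SVP in the gas phase that comes to 35.3 kcal/mol.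

Now the second question: where does the count begin? So far I have stood at the separated molecules. How far apart are the two zeros? Counted from the complex of the two partners the barrier in electronic energy at B3LYP-D3(BJ)/def2-SVP in the gas phase is 9.5 kcal/mol higher than counted from the separated molecules. Keep basis-set superposition in mind: with a double-zeta basis, partners that sit close use each other's basis functions, so the complex and the saddle point both come out a few kcal/mol too low relative to the separated molecules. From the complex I now read a barrier in electronic energy above the complex of the two partners at ωB97M-V/def2-TZVP//B3LYP-D3(BJ)/def2-SVP in the gas phase that comes to 29.9 kcal/mol. The matching free-energy figure is a barrier in free energy (low modes after Grimme, 1 atm) above the complex of the two partners at ωB97M-V/def2-TZVP//B3LYP-D3(BJ)/def2-SVP in the gas phase that comes to 30.7 kcal/mol.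

Where does the step lead? The step ends with a reaction energy in electronic energy between the minima at the two ends of the path at ωB97M-V/def2-TZVP//B3LYP-D3(BJ)/def2-SVP in the gas phase that comes to -42.4 kcal/mol. I also have a reaction energy in electronic energy between the minima at the two ends of the path at B3LYP-D3(BJ)/def2-SVP in the gas phase that comes to -50.9 kcal/mol.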